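I start with the drawing: `[NH+:1]1([C@](C[C@]2(CSc3[nH]c(=O)sc3[C@@H]2c2ccc(N(C)C)cc2)C(=O)O)(OCC(F)(F)F)[O-:10])CCCC1.c1ccc[nH:3][c:7]1=[O:5]>>C(F)(F)(F)CO[C@]([OH:10])([N:1]1CCCC1)C[C@]1(CSc2[nH]c(=O)sc2[C@@H]1c1ccc(cc1)N(C)C)C(O)=O.[OH:5][c:7]1cccc[n:3]1`. The forecaster reasoned that the separated charges in the substrate made the reactants very high in energy in the gas phase.

I read the labels before going on. O10 carries the negative charge. N1 carries the positive charge and bears H1. The pyridone holds H3 on N3, and O5 is double-bonded to C7. On the right, the former H3 sits on O10 and the former H1 sits on O5. So O10-H3 and H1-O5 form, and N1-H1 and N3-H3 break. The step is a proton relay through 2-pyridone that turns a zwitterionic tetrahedral adduct into the neutral form.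

Back to the forecaster and the barrier. It reasoned that the alkoxide was a strong base. The forecaster thought the ammonium proton strongly acidic because N1 stood on a carbon bearing two oxygens. Neutralising the charges should be strongly downhill. The barrier should then be essentially the cost of moving the two protons between close partners. Zero-point loss in the stretching modes of those protons should reduce it further on the free energy scale. I write that down and move to the lengths.

The forecaster reasoned that the alkoxide was the most demanding site. It expected O10 to pull H3 off N3 first. That should make the pyridone partly anionic and O5 more basic. The forecaster expected O5 to draw H1 from N1 in response. H3 should be mostly past its midpoint, with N3-H3 clearly stretched. H1 should be near the middle of its transfer. That second transfer should set the saddle and be the less advanced one. I have the whole argument now, and I turn to the calculation.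

The origin of both energies and geometries is OrbMol v2, a neural network potential. For everything below, the zero is the starting minimum, in gas-phase free energy (Grimme's treatment of low modes, at 298 K and 1 atm); at the reactant end the molecules form a single complex.

The barrier comes to a 1.4 kcal/mol barrier. The blind guess of 3.0 kcal/mol for the barrier lies 1.6 kcal/mol over the calculated value. For the step as a whole I note a -1.3 kcal/mol reaction energy, from one end of the path to the other, where the products remain together as one complex. At this level, and measured from the reactant complex, the step is less downhill than the forecaster expected. A single conformer and arrangement of the partners was followed, and a lower one is not ruled out.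

Now the bond that breaks at the pyridone. The calculation puts N3-H3 at 1.05 Å at the path's reactant end and N3-H3 at 1.34 Å at the saddle. The guess of 1.40 Å for N3-H3 is 0.06 Å longer than the calculated value.

I go to the other bond that breaks. The substrate has N1-H1 at 1.05 Å at the reactant end and N1-H1 at 1.10 Å at the transition state. Side by side, N3-H3 in the transition structure, 1.34 Å, is longer than N1-H1, 1.10 Å.

Then the bond that forms at the alkoxide oxygen. I find an O10-H3 distance of 1.16 Å in the transition structure and O10-H3 at 0.99 Å at the path's end. Beside the other forming bond, O10-H3 in the transition state, 1.16 Å, is shorter than H1-O5, 1.46 Å.

I want bond orders too. Wiberg bond orders are those of GFN2-xTB. On the substrate, the saddle point shows a bond order of 0.49 for O10-H3 at the saddle and a bond order of 0.68 for N1-H1. On the pyridone, it shows a bond order of 0.38 for N3-H3 and a bond order of 1.38 for O5-C7.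

That leaves the bond that forms at the pyridone oxygen. The saddle point has a bond order of 0.21 for H1-O5. Its geometry has H1-O5 of length 1.46 Å at the saddle point, and the optimised product has H1-O5 of length 1.01 Å at the path's product end. The blind guess of 1.30 Å for H1-O5 in the transition state is 0.16 Å shorter than the calculated value. The potential mimics ωB97M-V in def2-TZVPD. To match DFT on like steps, the energy of the saddle point was lowered by three tenths of a kcal/mol.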